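Which bonds have to be made and broken in `CC[C@]1(C)C[C@@:6]2(C)[N:4]=[N:8][C@@H:1]1[N:9]=[N:7]2>>CC[C@]1(C)C[C:6](C)=[N:4][N:8]=[CH:1]1.[N:9]#[N:7]`? As drawn, from left to right, this step is a retro-Diels-Alder loss of dinitrogen from the bridged adduct of an azine and an alkene or allene. Two bonds break, C6-N7 and N9-C1, and none forms between atoms that are apart in the reactant. The reactant is a bicyclic molecule with two bridgehead carbons, C6 and C1, joined by three bridges of two atoms each. One bridge is N4 and N8, double-bonded to each other. A second is N7 and N9, also double-bonded to each other, with N7 on C6 and N9 on C1. The third is a methylene group on C6 and a quaternary carbon on C1. C6 carries a methyl group and C1 a hydrogen, while the quaternary carbon carries a methyl and an ethyl group. Any two bridges and the bridgeheads make a six-membered ring. N7-N9 becomes the triple bond of dinitrogen. The other product has a six-membered ring: C6 now bears the methyl group and a double bond to N4, C1 bears the hydrogen and a double bond to N8, and N8-N4 drops to a single bond. In the steps of this class one molecule passes through the saddle point; either barrier is a height above the reactant at its lowest located minimum; energies, harmonic frequencies and geometries are from B3LYP-D3(BJ)/def2-SVP, gas phase. The energy that vibrations keep at absolute zero, the zero-point energy, differs between starting point and saddle point: that difference is added to the electronic barrier. This step's barrier: 10.1 kcal/mol in electronic energy, 8.2 kcal/mol with zero-point energy; the correction is -1.9 kcal/mol. The median of the corrections over 562 counted steps of this class is -1.9 kcal/mol; between -2.0 kcal/mol and -1.7 kcal/mol lie four of five; the step told here lies inside that range. For a further step of the class: its electronic barrier less 1.9 kcal/mol, margin 0.2 kcal/mol: enough in at least four of five counted steps. For this step the median correction gives 8.2 kcal/mol, the computed barrier 8.2 kcal/mol: a gap of 0.0 kcal/mol, inside the margin.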